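`CO[c:7]1o[cH:5][cH:6][cH:8]1.CC(=O)OC[CH:3]=[O:4]>>CO[C@@:7]12O[C@@H:5]([CH:6]=[CH:8]1)[C@@H:3](COC(C)=O)[O:4]2`

`Br[c:7]1o[cH:5][cH:6][cH:8]1.CC(=O)OC[CH:3]=[O:4]>>CC(=O)OC[C@@H:3]1[C@H:5]2O[C@:7](Br)([CH:8]=[CH:6]2)[O:4]1`

One class holds both reactions shown: taken from left to right as drawn, either one is a hetero-Diels-Alder reaction of a diene with a heterodienophile.

The methoxy member and the bromo member share one partner on the left-hand side: an aldehyde with its carbonyl at C3-O4, whose C3 carries an acetoxymethyl group. Beside it, in each case, stands a furan ring in which C5 and C7 flank the ring oxygen, while C6 and C8 complete the ring. On the right-hand side of each stands one bridged bicyclic molecule. The furan oxygen links C5 and C7, a ring of six atoms runs through C5, C6, C8, C7, O4 and C3, and a ring of five atoms runs through C5, C3, O4, C7 and the furan oxygen. The right-hand side has two bonds that the left-hand side lacks: C5-C3 and C7-O4 form. What is gone is three double bonds: C3-O4 drops to a single bond, C5-C6 drops to a single bond and C8-C7 drops to a single bond, while C6-C8 rises to a double bond. The one group changed is a methoxy group in the methoxy member and a bromine atom in the bromo member. On both sides it sits on C7, itself an atom whose bonds change; on the right-hand side C7 holds that group, the furan oxygen, O4 and C8.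

The reaction energies compared are electronic ones, for the gas phase; a reaction energy is, for both members, the difference between the separate, relaxed molecules of the two sides, left-hand side subtracted from right-hand side; reactants and products keep the structures optimised at B3LYP-D3(BJ)/def2-SVP, at whichever level their energy is computed; a difference of 1.0 kcal/mol or less is too close to call; above that, the lower reaction energy is the more negative or less positive one.

At B3LYP/def2-SVP the reaction energy of the methoxy member is 2.6 kcal/mol and that of the bromo member 9.1 kcal/mol; the methoxy member's reaction energy is the lower of the two, by 6.5 kcal/mol.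

The methoxy member has a reaction energy of -4.7 kcal/mol at B3LYP-D3(BJ)/def2-SVP, the bromo member one of 1.6 kcal/mol: the methoxy member is lower in reaction energy by 6.3 kcal/mol.

Subtracting the methoxy member's reaction energy from the bromo member's gives the energy of a formal exchange: the bromo member's reaction forwards, the methoxy member's backwards.

The step from B3LYP/def2-SVP to B3LYP-D3(BJ)/def2-SVP changes the reaction energy of the methoxy member by -7.3 kcal/mol and that of the bromo member by -7.5 kcal/mol; the difference reads +6.5 kcal/mol at B3LYP/def2-SVP and +6.3 kcal/mol at B3LYP-D3(BJ)/def2-SVP and so changes by 0.2 kcal/mol.

For this class the count runs over 1,499 pairs, which draw on 1,358 reactions: this change of level shifts a reaction energy by 6.8 kcal/mol and the difference within a pair by 0.4 kcal/mol, median sizes; in eight pairs out of ten the difference changes by at most 1.3 kcal/mol; of 1,148 pairs with a lower member at B3LYP/def2-SVP, that member is still the lower at B3LYP-D3(BJ)/def2-SVP in 1,013, the other one in 6, and the call is too close in 129; this pair is one of the pairs counted for the class.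

In the case of one more pair from this class, the difference at B3LYP/def2-SVP is kept as the estimate at B3LYP-D3(BJ)/def2-SVP, with 1.3 kcal/mol either way covering eight cases out of ten; in 1,013 of the 1,148 ranked pairs the lower member stays the same; a difference changes by 0.4 kcal/mol in the median, a reaction energy on its own shifts by 6.8 kcal/mol: at least twice as much; agreement between the two settings is counted; the accuracy of either level is a separate matter.

This pair's own difference changes by 0.2 kcal/mol between the two settings, within the rule's 1.3 kcal/mol; the ranking is the same both times: the methoxy member lies lower at B3LYP/def2-SVP and at B3LYP-D3(BJ)/def2-SVP.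

How often such an estimate holds was counted on some computed cases of the class; for further cases it may hold less often.

The reaction energies are better taken from ωB97M-V/def2-TZVP, which on the same geometries gives -8.5 kcal/mol for the methoxy member and -2.7 kcal/mol for the bromo member. In electronic energy the step for the bromo member is therefore downhill, not uphill.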